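Reading this as someone who makes molecules, I start at the reactant end, with the left side of this drawing: `C[C:8]([CH3:4])=[C:7](C)[N-:2][N+:1]#[C:6]CC#N>>C[C:8](=[CH2:4])/[C:7](C)=[N:2]\[N:1]=[CH:6]\CC#N`. As drawn, from left to right, this step is a [1,6] shift of hydrogen from a methyl group, cis to the dipole on the far carbon of the vinyl group, to the nitrile carbon of an N-vinyl nitrile imine, giving an azine. This shift is one of two rival steps of this nitrile imine, and this calculation does not show it to beat the other, ring closure to a 4H-pyrazole.

Take the left side atom by atom. C8 carries two methyl groups, and one of them is the C4 group, with H4 among its three hydrogens. C8 is double-bonded to C7, which carries a further methyl group and N2. N2 bears the formal negative charge and N1 the formal positive charge. N1 is triple-bonded to C6, which has no hydrogen on it here and carries a methylene group ending in the cyano group.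

Now compare the right side. One bond forms and one breaks: H4-C6 forms and H4-C4 breaks. H4 has to cross a chain of six atoms, running C4, C8, C7, N2, N1, C6. The drawing also shifts the double bonds along that chain: C4-C8 rises to a double bond, C7-N2 rises to a double bond, C8-C7 drops to a single bond, and N1-C6 drops from a triple to a double bond. C4 ends up with two hydrogens, as a methylene end on C8, and C6 carries the former H4. The cyano group and the two plain methyl groups are drawn alike on both sides.

Two conventions come in here. For the energies, unless the sentence names something else, read every energy as electronic energy at B3LYP-D3(BJ)/def2-SVP in the gas phase and every barrier as measured from the minimum at the reactant end of the path. For the bonds, the charges are IAO charges and the bond orders are of Wiberg's kind, in the IAO basis.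

The atom to watch is H4, with its two carbons, C4 and C6. 1% of the way along the stretch of the path in which the bonds change, the electronic energy at B3LYP-D3(BJ)/def2-SVP in the gas phase lies 10.1 kcal/mol above the minimum at the reactant end of the path; H4-C6 measures 2.04 Å (bond order 0.05), H4-C4 measures 1.11 Å (0.90).

Where does the transition state lie? 52% of the way along that stretch, the energy lies at 19.2 kcal/mol; H4-C6 measures 1.42 Å (bond order 0.39), H4-C4 measures 1.31 Å (0.53).

How high is the climb from the reactant end? In the calculation it comes out as a barrier of 19.2 kcal/mol at B3LYP-D3(BJ)/def2-SVP in the gas phase, in electronic energy, above the minimum at the reactant end of the path. Beside it stands a barrier of 22.7 kcal/mol at ωB97M-V/def2-TZVP//B3LYP-D3(BJ)/def2-SVP in the gas phase, in electronic energy, above the minimum at the reactant end of the path.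

How far have the bonds at H4 come on their way at that point? Early or late is judged here by the bond orders: on average the two forming and breaking bonds have come 43% of their way at the transition state (early under 40%, late over 60%), which makes it central; the place on the way, in per cent of the stretch, is a second measure. The path runs in one stage.

The point at 52% of the stretch of the path in which the bonds change is not the path's end: its energy stands 45.3 kcal/mol above the minimum at the product end of the path. The calculation gives a -26.1 kcal/mol reaction energy at B3LYP-D3(BJ)/def2-SVP in the gas phase, in electronic energy, between the minima at the two ends of the path.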